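The question is which bonds this step makes, which it loses, and what sits at its reacting atoms. In `CC(=O)[N-:7][N+:9](C)=[CH2:3]`, N7 carries an acetyl group and a formal negative charge; its neighbour N9 carries a methyl group and a formal positive charge, and N9 is double-bonded to C3, a methylene end. The partner is propene, `C[CH:4]=[CH2:5]`, with a methyl group and one hydrogen on C4, two hydrogens on C5, and a double bond between C4 and C5. The product side holds one molecule, `CC(=O)[N:7]1[N:9](C)[CH2:3][C@@H:4](C)[CH2:5]1`, a five-membered ring of two nitrogens and three carbons. The step drawn here, read from left to right, is a 1,3-dipolar cycloaddition of an azomethine imine to an alkene. Two bonds are new on the product side. The new bond C3-C4 links the methylene end of the azomethine imine to the methyl-bearing carbon of propene. The new bond N7-C5 links the acetyl-bearing nitrogen to the methylene end of propene. C3-N9 drops to a single bond, and C4-C5 drops to a single bond. N7 and N9 carry no formal charge in the product. C4 is drawn there as a stereocentre, bearing hydrogen, the methyl group, C3 and C5. A reaction energy is the difference between the separate, relaxed molecules of the two sides; the two levels differ in how the energy is computed, not in the structures: the geometries are those of B3LYP-D3(BJ)/def2-SVP; all energies are electronic energies in the gas phase. From B3LYP-D3(BJ)/def2-SVP to B3LYP-D3(BJ)/def2-TZVP this step's reaction energy goes from -47.2 kcal/mol to -39.3 kcal/mol; that is a shift of +7.9 kcal/mol. In this class, with 238 steps counted, the median shift is +8.8 kcal/mol, with eight of ten between +8.0 kcal/mol and +10.1 kcal/mol; this step, one of those counted, lies under that span. As to a further step of the class, add 8.8 kcal/mol to the value at B3LYP-D3(BJ)/def2-SVP, and the result estimates that step's reaction energy at B3LYP-D3(BJ)/def2-TZVP, with a margin of 1.3 kcal/mol (how far that span reaches from its median); that margin is on the change of level alone. For this step the rule yields -47.2 kcal/mol plus 8.8 kcal/mol, that is -38.4 kcal/mol; the value computed at B3LYP-D3(BJ)/def2-TZVP is -39.3 kcal/mol, 0.9 kcal/mol away, inside the margin; a step beyond the span's end nearer the median can still lie inside the margin, which is the span's longer side.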